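You are in the forecaster's seat. What can you see from it? You can see the structures, the bonds that change, the level and the medium. What you cannot see is any number from the calculation. Start with the drawing: `Clc1ccc([C:1]#[N+:5][S-:4])cc1.CC(=O)O[CH:6]=[CH2:8]>>CC(=O)O[C@@H:6]1[C:1](c2ccc(Cl)cc2)=[N:5][S:4][CH2:8]1`. The step drawn here, read from left to right, is a 1,3-dipolar cycloaddition of a nitrile sulfide to an alkene. Partner A is `[S-:4][N+:5]#[C:1]c1ccc(Cl)cc1`, which bears C1, S4 and N5, and partner B is `[CH2:8]=[CH:6]OC(C)=O`, which bears C6 and C8.

Read the atoms off the drawing before you reason about anything. In partner A, C1 carries the chlorinated benzene ring and is joined to N5, and N5 is joined to S4. In partner B, C6 carries the oxygen of the acetate group, and C8 is the bare methylene end of the double bond. Which bonds must change? C1-C6 forms and S4-C8 forms. C6-C8 drops to a single bond, and C1-N5 goes from a triple bond as drawn to a double bond. The product holds a five-membered ring.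

Now follow the forecaster's reasoning. The forecaster reasoned that a nitrile sulfide was a fragile, high-energy dipole. It expected such a dipole to react readily with an ordinary alkene. It expected the transition state to come early on the path because the dipole was so reactive and the step strongly exothermic. And the lengths? The forecaster reasoned that sulfur was large and that its bonds were long. It expected S4-C8 to stay stretched at the transition state, and it expected C1-C6 to be the shorter contact. The forecaster guessed a definite length for each contact. It also guessed a definite height for the barrier.

Now open the calculation, and take the geometry first. How close have the two carbon atoms come at the saddle point? The optimised structure has C1-C6 measuring 2.26 Å at the transition state. The forecast of 2.25 Å for C1-C6 was 0.01 Å too short, which counts as a hit. On the sulfur side, the same structure has S4-C8 measuring 2.65 Å. The forecast of 2.60 Å for S4-C8 was 0.05 Å too short, which counts as a hit. What do these contacts become in the finished ring? The calculation ends with C1-C6 measuring 1.53 Å at the product end of the path and S4-C8 measuring 1.85 Å.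

Lengths are one measure of progress, and bond orders are another. A word on those quantities: charges are IAO charges and bond orders are Wiberg bond orders in the IAO basis, at B3LYP-D3(BJ)/def2-SVP. The saddle point carries a bond order of 0.29 for C1-C6 at the transition state and a bond order of 0.29 for S4-C8. The multiple bonds of the two partners have their own values there, a bond order of 2.10 for C1-N5 and a bond order of 1.61 for C6-C8. The two forming bonds have made 30% of their change in bond order on average. The computed structure also has a synchronicity of 1.00 at the transition state. Where on the path does the saddle point stand, then? The blind forecast that the transition state would be early holds: the saddle point is early.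

Turn now to the energies, and begin with the convention: barriers are counted from the separated molecules; unless something else is named they are given in electronic energy, in the gas phase, at ωB97M-V/def2-TZVP//B3LYP-D3(BJ)/def2-SVP. What does the whole step release? The calculation arrives at a reaction energy of -52.1 kcal/mol in electronic energy between the separate, relaxed molecules of the two sides at ωB97M-V/def2-TZVP//B3LYP-D3(BJ)/def2-SVP in the gas phase. What does it cost to bring the two partners into the shape of the saddle point, and what comes back from their contact? The 16.5 kcal/mol of electronic energy to distort partner A, the 7.3 kcal/mol of electronic energy to distort partner B and the electronic interaction energy of -18.1 kcal/mol between them add up to the barrier of 5.7 kcal/mol in electronic energy above the separated molecules at B3LYP-D3(BJ)/def2-SVP in the gas phase. Try a continuum next. Going from the gas phase to the SMD (solvation model based on density) continuum model of toluene at B3LYP-D3(BJ)/def2-SVP, in electronic energy, raises the barrier, counted from the separated molecules, by 2.3 kcal/mol. Going from the gas phase to the SMD (solvation model based on density) continuum model of acetonitrile at B3LYP-D3(BJ)/def2-SVP, in electronic energy, raises the barrier, counted from the separated molecules, by 3.3 kcal/mol.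

How high is the barrier across the functionals? In the calculation, keeping the structures of the saddle point and of the minima on both sides as B3LYP-D3(BJ)/def2-SVP gave them, the barrier in electronic energy above the separated molecules in the gas phase is 5.7 kcal/mol at B3LYP-D3(BJ)/def2-SVP, 12.2 kcal/mol at M06-2X/def2-TZVP, 5.2 kcal/mol at PBE0-D3(BJ)/def2-SVP, 12.2 kcal/mol at ωB97X-D/def2-TZVP and 10.1 kcal/mol at ωB97M-V/def2-TZVP. The blind forecast of 12.0 kcal/mol for the barrier in electronic energy above the separated molecules at ωB97M-V/def2-TZVP//B3LYP-D3(BJ)/def2-SVP in the gas phase was 1.9 kcal/mol too high, which counts as a hit.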